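`CC/[CH:7]=[N:5]\O.C[CH:8]=O`

You have to make C7-H8 and N5-C8 and break C8-H8 in this reaction: `CC/[CH:7]=[N:5]\O.C[CH:8]=O>>CC[CH2:7][N:5](O)[C:8](C)=O`. The steps classed with this one are steps that start from two molecules, taken from a public data set and computed anew; they share one pattern of bonds with it: a carbon-hydrogen bond forms, a carbon-nitrogen bond forms, a carbon-hydrogen bond breaks and a carbon-nitrogen double bond becomes a single bond. The class takes in which changing bonds share an atom and leaves out all else in a structure; in size the members go up to 9 non-hydrogen atoms.

Now read the drawing with me. What are the two molecules? On the left stands propanal oxime, `CC/[CH:7]=[N:5]\O`, and beside it acetaldehyde, `C[CH:8]=O`. Look at the oxime: what sits at its reacting atoms? C7 carries an ethyl group and one hydrogen and is double-bonded to N5, and N5 carries a hydroxyl group. Now the aldehyde: C8 is its carbonyl carbon, with a methyl group, a double bond to oxygen and the hydrogen H8. Which oxime atom takes which part of the aldehyde? C7 takes H8, N5 takes C8, and C7-N5 drops to a single bond. How many atoms does the ring at the saddle point hold? Four: C7, N5, C8 and H8. What comes out is a hydroxamic acid, `CC[CH2:7][N:5](O)[C:8](C)=O`: C7 now bears two hydrogens beside the ethyl group, and N5 bears the hydroxyl group and the acetyl group.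

Gas phase, electronic energies, barriers from the separated molecules; the geometries come from B3LYP-D3(BJ)/def2-SVP. +0.6 kcal/mol: by so much this step's barrier moves from M06-2X/def2-TZVP, 49.5 kcal/mol, to ωB97M-V/def2-TZVP, 50.1 kcal/mol. The class's own record, 32 steps computed alike: a median move of +0.1 kcal/mol, eight of ten from -1.1 kcal/mol to +0.7 kcal/mol: this step lies inside that span. A small median move, +0.1 kcal/mol: the allowance is what to mind; what carries over to a next step computed alike is the barrier at M06-2X/def2-TZVP plus the class's median, with an allowance of 1.2 kcal/mol, as an estimate of the barrier at ωB97M-V/def2-TZVP: eight of ten or more of the counted steps lay inside. Two distances for this step: 0.6 kcal/mol between its barriers at M06-2X/def2-TZVP and at ωB97M-V/def2-TZVP as they stand, 0.5 kcal/mol once the median is added (49.6 kcal/mol): the latter is within the allowance. The 32 steps counted include this step.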